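Bonds to make and break in `CCC[C:7]1([S@@:9](C)=[O:1])CC[CH2:2]1>>CCC[C:7]1=[CH:2]CC1.C[S:9][OH:1]`: H2-O1 is made, H2-C2 and C7-S9 are broken.

The step drawn here, read from left to right, is a sulfoxide syn elimination.

Left side: one molecule, `CCC[C:7]1([S@@:9](C)=[O:1])CC[CH2:2]1`, built on a four-membered carbon ring. C7 is a ring atom with four neighbours: its two ring partners, a straight propyl chain and S9. S9 carries a methyl group and O1, and it is a stereocentre as drawn. C2 is the ring methylene right next to C7, and H2 is one of its two hydrogens. Note the connectivity: C2, C7, S9 and O1 form an unbroken chain in the reactant, with H2 attached at the C2 end and O1 at the other end.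

Right side: two separate molecules. The hydrocarbon `CCC[C:7]1=[CH:2]CC1` is a cyclobutene, where C2-C7 rises to a double bond. C7 now has three neighbours, the propyl chain among them, and C2 has one hydrogen left. The other product, `C[S:9][OH:1]`, is methanesulfenic acid: H2 passes from C2 to O1, S9-O1 drops to a single bond, and S9 sits between O1 and the methyl group. The drawing shows no stereocentre at S9 on this side.

Both levels are run on one set of geometries, from B3LYP-D3(BJ)/def2-SVP; the comparison is of electronic energies in the gas phase; by reaction energy is meant the difference between the separate, relaxed molecules of the two sides.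

From B3LYP-D3(BJ)/def2-SVP to B3LYP-D3(BJ)/def2-TZVP this step's reaction energy goes from 17.1 kcal/mol to 22.2 kcal/mol: a shift of +5.1 kcal/mol.

For this class (121 counted steps), the median shift is +4.7 kcal/mol and eight of ten fall between +2.9 kcal/mol and +6.1 kcal/mol; this step is not among those counted; it lies inside that span.

For a further step in this class, the estimate of the reaction energy at B3LYP-D3(BJ)/def2-TZVP is the value at B3LYP-D3(BJ)/def2-SVP plus 4.7 kcal/mol, usually to within 1.8 kcal/mol, that span's farthest reach from its median; what the margin covers is the shift's spread among the counted steps, not the error of either level.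

This step by the rule: 17.1 kcal/mol plus 4.7 kcal/mol comes to 21.8 kcal/mol; at B3LYP-D3(BJ)/def2-TZVP the calculation gives 22.2 kcal/mol, a gap of 0.4 kcal/mol, inside the margin; taken over unchanged, the value at B3LYP-D3(BJ)/def2-SVP would lie 5.1 kcal/mol from the one at B3LYP-D3(BJ)/def2-TZVP.

How often such an estimate holds was counted on some computed cases of the class; for further cases it may hold less often.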